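`c1cc(N2CCN(CC2)C)nc2c1[n:10][c:7](-[c:6]1[c:4]([O:1]C)ccc[cH:8]1)[n:11]2[CH2:9][CH2:2]C`

We start at C7-C6, the single bond that ties the methoxy-bearing benzene ring to the imidazole half of the fused bicycle, here on the board: `c1cc(N2CCN(CC2)C)nc2c1[n:10][c:7](-[c:6]1[c:4]([O:1]C)ccc[cH:8]1)[n:11]2[CH2:9][CH2:2]C`. No bond forms or breaks: this is a turn about the bond between two aromatic rings, through the plane. The piperazine with its methyl group sits on the pyridine ring, and the propyl chain hangs from N11. We follow the turn with a forecast made blind, then a calculation. The neural network potential OrbMol v2 supplied geometries and energies. Now we pick up the chalk and mark the drawing. Of the four atoms beside the axis, C4 bears a methoxy group, C8 bears a hydrogen, N11 bears a methylene carbon and N10 is bare. At the transition state N11 faces C8 and N10 faces C4.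

The forecaster began from the drawing and pictured the flat form setting up contacts on both edges at once. On one edge, H8 on C8 was pushed into the methylene C9 and its hydrogens, the familiar clash of an alkyl group on nitrogen beside an aryl ring, which the forecaster judged cheap on its own. On the other edge, the forecaster saw O1 and N10 aiming their lone pairs at each other across a short gap, a repulsion that ought to add further cost while the methoxy methyl stayed pointed away. Against this cost the forecaster set the conjugation regained between the electron-rich anisole ring and the electron-poor fused system, along with some relief from angle opening at C7 and C6. The propyl chain was pictured rotating its remaining carbons out of the plane, leaving C2 with little to add, and the far piperazine was dismissed as too remote. The forecaster therefore settled on a clearly twisted minimum, somewhat more twisted than with an unsubstituted phenyl, and a moderate barrier.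

Now we turn to the numbers on the board. Numbers mean gas-phase electronic energy, counted from the first minimum, except where stated. The path climbs to a saddle point 9.9 kcal/mol above the start in electronic energy. The path began from one initial conformer. The guess for the barrier in electronic energy, 6.0 kcal/mol, proved 3.9 kcal/mol too low. For the thermal picture we write down 10.7 kcal/mol as the free energy of activation at 298 K (low modes after Grimme). The end lies at 0.1 kcal/mol in electronic energy against the start, which counts as level. In free energy at 298 K, the end minus the start is -0.3 kcal/mol.

Next we look at the shape of the molecule along the path. The twist of one ring against the other reads 1° at the saddle point, against about 55° before the turn and about 60° after the turn. On the twist at the start the forecaster offered 50°, which is about 5° too narrow. We get out the ruler. On the edge where N11 faces C8, the closest contact at the saddle point is H9···H8 at 1.83 Å. On the edge where N10 faces C4, the closest contact at the transition state is N10···O1 at 2.60 Å. C7-C6 keeps the value 1.48 Å from start to end. The protractor comes out next. The angle C7-C6-C8 reads 122° at the saddle, against 118° before the turn and 119° after the turn. Down on the propyl chain, we add one further entry to the board: the torsion angle C2-C9-N11-C7 is -76° at the saddle point. A turn about C9-N11 comes with the motion.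

Two notes finish the board. The potential approximates ωB97M-V in def2-TZVPD. We write that in the corner, and one line beside it. Only this passage was computed, not the one that brings N11 past C4.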